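`COC(=O)[C@:9]12[C@@H](C=O)[C@H](C)[C@H:5]([CH:4]=[CH:1]1)[O:7][C:2]2=O`

In the bicyclic reactant, C9 carries the methyl ester group, and the ring carbon bonded to it carries the aldehyde group. C5 stands beside the ring carbon that bears the methyl group. The lactone bridge runs from C9 through C2 and O7 to C5, and C2 also carries the carbonyl oxygen. C1 and C4 share the ring double bond, which links C9 to C5 through those two carbons. The reaction as drawn is `COC(=O)[C@:9]12[C@@H](C=O)[C@H](C)[C@H:5]([CH:4]=[CH:1]1)[O:7][C:2]2=O>>COC(=O)[C:9]1=[CH:1][CH:4]=[CH:5][C@@H](C)[C@@H]1C=O.O=[C:2]=[O:7]`. The step drawn here, read from left to right, is a retro-Diels-Alder loss of carbon dioxide from the bicyclic adduct of a 2-pyrone and an alkene. Two bonds break, C9-C2 and C5-O7, and carbon dioxide leaves the ring. C1-C4 drops to a single bond, C9-C1 rises to a double bond, and C4-C5 rises to a double bond.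

From these structures one would expect a single concerted passage through one transition state, with both breaking bonds stretched by unequal amounts. The forecaster reasoned that the carbon-oxygen bond would be the weaker of the two, and that O7 could begin its new carbonyl pi bond as it left. C5-O7 should therefore change ahead of C9-C2, which would lag even with help from the ester group at C9. The forecaster judged the step moderately exothermic and concerted, and it reasoned that the transition state should lie central. The forecaster reasoned that a bicyclic lactone of this kind would need strong heating to lose carbon dioxide, and it judged the barrier accordingly.

In the calculation, the level is B3LYP-D3(BJ)/def2-SVP in the gas phase and the energies are given in electronic energy, unless something else is named; a barrier is counted from the minimum at the reactant end of the path. Throughout, the bond orders are of Wiberg's kind, in the IAO basis. The two bonds to look at are C9-C2 and C5-O7. 4% into the stretch of the path in which the bonds change, the electronic energy at B3LYP-D3(BJ)/def2-SVP in the gas phase stands at 9.0 kcal/mol above the minimum at the reactant end of the path; C9-C2 is 1.56 Å long (bond order 0.88), C5-O7 is 1.64 Å long (0.79).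

Where does the transition state lie? The transition state comes at 51% of the stretch of the path in which the bonds change. The blind forecast that the transition state would be central holds: the two breaking bonds have made 54% of their change in bond order at the transition state, on average: by that measure (under 40% early, over 60% late) it is central; where it lies on the way, in per cent of the stretch, is another measure.

And do the bonds change together or one after the other? C5-O7 reaches half of its change at 39% of the stretch of the path in which the bonds change, and C9-C2 reaches half of its change at 57% of that stretch. The blind forecast that C5-O7 would change before C9-C2 along the path holds: along the path C9-C2 lags behind C5-O7. As to the profile, the forecast that the path would run in one stage holds: the path runs in one stage.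

The height of the transition state comes out as a 35.4 kcal/mol barrier in electronic energy above the minimum at the reactant end of the path at ωB97M-V/def2-TZVP//B3LYP-D3(BJ)/def2-SVP in the gas phase. Beside it stands a 28.7 kcal/mol barrier in electronic energy above the minimum at the reactant end of the path at B3LYP-D3(BJ)/def2-SVP in the gas phase. The blind forecast of 33.0 kcal/mol for the barrier in electronic energy above the minimum at the reactant end of the path at B3LYP-D3(BJ)/def2-SVP in the gas phase came out 4.3 kcal/mol too high.

Now C9-C2 and C5-O7 once more: 97% into the stretch of the path in which the bonds change, the electronic energy at B3LYP-D3(BJ)/def2-SVP in the gas phase stands at 8.1 kcal/mol above the minimum at the reactant end of the path; C9-C2 is 2.38 Å long (bond order 0.08), C5-O7 is 2.42 Å long (0.03). The point at 97% of that stretch is not the path's end: its energy stands 24.4 kcal/mol above the minimum at the product end of the path. Overall the calculation gives a -16.3 kcal/mol reaction energy in electronic energy between the minima at the two ends of the path at B3LYP-D3(BJ)/def2-SVP in the gas phase.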